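`[H]/N=[C:5](\N)[C:3](=O)[CH3:4]`

A: What does the barrier of this step come to in two kinds of calculation, and what do I allow for on a next step of its class?

B: Read the groups off the drawing. A carbonyl carbon, C3, stands next to a methyl carbon, C4, and next to a second carbon, C5, which bears an imino group and an amino group: `[H]/N=[C:5](\N)[C:3](=O)[CH3:4]>>O=[C:3]=[CH2:4].[H]/N=[CH:5]\N`.

The steps classed with this one are steps that start from one molecule, taken from two public data sets and computed anew; they share one pattern of bonds with it: a carbon-hydrogen bond forms, a carbon-carbon bond breaks, a carbon-hydrogen bond breaks and a carbon-carbon single bond becomes a double bond. In the steps of one class the same bonds change and the same ones share an atom; the members have at most 10 non-hydrogen atoms.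

The reactant is one open chain of three carbons, C4, C3 and C5, with the carbonyl oxygen on the middle carbon and both nitrogens on the end carbon C5. H4 is one of the three hydrogens of the methyl group. C5-H4 forms, and C4-H4 breaks: this hydrogen passes from the methyl carbon to the carbon with the two nitrogens. C5-C3 breaks, which parts the carbonyl carbon from C5. C4-C3 rises to a double bond. At the saddle point the reacting atoms C3, C4, H4 and C5 form a ring of four atoms. One molecule gives two. In ketene, `[CH2:4]=[C:3]=O`, C3 now bears the oxygen and C4, with a double bond to each, and C4 bears two hydrogens. In formamidine, `[H]/N=[CH:5]\N`, C5 bears the former H4 where C3 stood.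

The geometries come from B3LYP-D3(BJ)/def2-SVP; the barriers, electronic energies in the gas phase, count from the minimum at the reactant end of the path. From B3LYP-D3(BJ)/def2-SVP to ωB97M-V/def2-TZVP this step's barrier goes from 85.7 kcal/mol to 88.2 kcal/mol: by +2.5 kcal/mol. In its class, 309 steps computed alike, the same change comes to +2.7 kcal/mol in the median and to between +0.1 kcal/mol and +5.4 kcal/mol in eight of ten: this step lies inside that span. The barrier at ωB97M-V/def2-TZVP of a next step computed alike is estimated by its barrier at B3LYP-D3(BJ)/def2-SVP with the class's median added, give or take 2.7 kcal/mol: in the class itself that held for eight of ten or more of the steps. This step's own barriers, 85.7 kcal/mol at B3LYP-D3(BJ)/def2-SVP and 88.2 kcal/mol at ωB97M-V/def2-TZVP, differ by 2.5 kcal/mol; the sum with the median, 88.4 kcal/mol, is 0.2 kcal/mol off, within the allowance. The 309 steps counted include this step.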